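Look at the reactant `C/C=C(/C)[C:1](=[CH2:6])[N:4]([OH:7])[NH2:9]` with me, and start with what hangs on the reacting atoms. C1 is an alkene carbon: it is doubly bonded to the methylene carbon C6, it carries a butenyl group with its own double bond, and it is singly bonded to N4. N4 in turn bears two groups, the hydroxyl group made of O7 and H7, and the amino nitrogen N9. Now look at the product `C/C=C(/C)[C:1]([CH3:6])([NH2:9])[N:4]=[O:7]`. There C6 has become a methyl carbon, N9 sits on C1, and N4 keeps only C1 and O7.

Which bonds have to change? C6-H7 forms and C1-N9 forms. O7-H7 breaks and N4-N9 breaks. C1-C6 drops to a single bond, and N4-O7 rises to a double bond. The reacting atoms form a ring of six atoms at the transition state.

What would you say with only these drawings in hand? The forecaster reasoned that the hydrogen shift and the amino shift each need a tight cyclic arrangement of atoms. It reasoned that forcing both into a single saddle point would cost much distortion, so the barrier should be high. On the sequence, the forecaster argued that the light hydrogen would move most readily. It thought that placing H7 on C6 would make C1 electrophilic, and that only then would N9 be drawn across. The hydroxyl bond was therefore expected to give way ahead of the new carbon-nitrogen bond. The forecaster pictured a saddle point past the midpoint, with the hydrogen expected to be mostly on C6 there. It concluded that the path would run in two stages, hydrogen shift and then amino shift.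

Now we walk the path. Two conventions come before any number. For the energies, energies are given in electronic energy at B3LYP-D3(BJ)/def2-SVP in the gas phase, unless something else is named, and a barrier is counted from the minimum at the reactant end of the path. For the bonds, by bond order is meant the Wiberg bond order in the IAO basis, by charge the IAO charge.

Stop partway up the climb and look at all four bonds that form or break: at 26% of the stretch of the path in which the bonds change the electronic energy at B3LYP-D3(BJ)/def2-SVP in the gas phase is 50.3 kcal/mol above the minimum at the reactant end of the path, with C6-H7 at 1.91 Å (bond order 0.08), C1-N9 at 1.79 Å (0.32), O7-H7 at 0.99 Å (0.76), N4-N9 at 1.55 Å (0.90). Compare for yourself the two nitrogen bonds with the two bonds to H7.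

Where does the top lie? In the calculation, the transition state lies at 43% of the stretch of the path in which the bonds change. On the position of that saddle point, the blind forecast that the transition state would be late does not hold: judged by how far the bond changes have come, the transition state is early.

How high is it? The path's summit corresponds to a 58.3 kcal/mol barrier in electronic energy above the minimum at the reactant end of the path at B3LYP-D3(BJ)/def2-SVP in the gas phase. A single-point energy on the same geometries yields a 57.8 kcal/mol barrier in electronic energy above the minimum at the reactant end of the path at ωB97M-V/def2-TZVP//B3LYP-D3(BJ)/def2-SVP in the gas phase. As to the height, the blind forecast of 45.0 kcal/mol for the barrier in electronic energy above the minimum at the reactant end of the path at B3LYP-D3(BJ)/def2-SVP in the gas phase was 13.3 kcal/mol too low.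

Next, cross the summit and ask where H7 is on the way to the product. Look at the same four bonds again: at 76% of the stretch of the path in which the bonds change the electronic energy at B3LYP-D3(BJ)/def2-SVP in the gas phase is 17.3 kcal/mol above the minimum at the reactant end of the path, with C6-H7 at 1.11 Å (bond order 0.88), C1-N9 at 1.49 Å (0.92), O7-H7 at 1.86 Å (0.06), N4-N9 at 1.80 Å (0.40).

Do the two bonds to H7 change separately? The bond orders say that along the path O7-H7 and C6-H7 change together. And the two bonds to N9? Here along the path N4-N9 lags behind C1-N9.

What about the hydroxyl bond against the new bond from C1 to the amino nitrogen? The blind forecast that O7-H7 would change before C1-N9 along the path has the numbers leaning against it: they put C1-N9 ahead on the climb, though not by enough on every measure for a firm call.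

One question is left, the number of stages. The forecast that the path would run in two stages does not hold: the path runs in one stage.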